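I start with the drawing: `C[CH2:1][OH:3].COC[N:4]=[C:9](C)C>>C[CH:1]=[O:3].COC[NH:4][CH:9](C)C`. C1 carries a methyl group, the oxygen O3 and the hydrogen H1. O3 carries the hydrogen H3. In the partner, N4 carries a methoxymethyl group and stands double-bonded to C9. C9 carries two methyl groups and no hydrogen. N4 carries no hydrogen either.

Now the right side. N4 carries the former H3 there. C9 carries the former H1 there. So H1-C9 forms and H3-N4 forms. H1-C1 breaks and O3-H3 breaks. That is two bonds formed and two broken, all four to hydrogen. C1-O3 rises to a double bond. C9-N4 drops to a single bond. C1 keeps its methyl group and its remaining hydrogen. C9 keeps both methyl groups. The methoxymethyl group stays on N4. I settle on that reading and move on.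

The step drawn here, read from left to right, is an uncatalysed transfer of two hydrogens from an alcohol to an imine.

The saddle point and the minima on both sides were optimised at B3LYP-D3(BJ)/def2-SVP, in gas phase. Every other level I use is a single point on those geometries. So I have three questions. How high is the barrier at each level? What is the reaction energy at each level? How far does each barrier stand from the one at the geometry's own level?

Unless something else is named, an energy here is an electronic energy at B3LYP-D3(BJ)/def2-SVP in the gas phase and a barrier is counted from the separated molecules. For the geometry's own level, the calculation gives a barrier that comes to 14.9 kcal/mol above the separated molecules, in electronic energy at B3LYP-D3(BJ)/def2-SVP in the gas phase. Now I take the single points one at a time. The first one yields a barrier that comes to 23.1 kcal/mol above the separated molecules, in electronic energy at B3LYP/def2-SVP//B3LYP-D3(BJ)/def2-SVP in the gas phase. With another basis set, I find a barrier that comes to 17.0 kcal/mol above the separated molecules, in electronic energy at B3LYP-D3(BJ)/6-31G(d)//B3LYP-D3(BJ)/def2-SVP in the gas phase. I turn to another functional and its own basis set, and there I have a barrier that comes to 26.4 kcal/mol above the separated molecules, in electronic energy at M06-2X/6-311+G(d,p)//B3LYP-D3(BJ)/def2-SVP in the gas phase. The last single point brings a barrier that comes to 25.2 kcal/mol above the separated molecules, in electronic energy at ωB97X-D/def2-TZVP//B3LYP-D3(BJ)/def2-SVP in the gas phase.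

Now the reaction energies, in the same order. I begin with a reaction energy of -8.0 kcal/mol between the separate, relaxed molecules of the two sides, in electronic energy at B3LYP-D3(BJ)/def2-SVP in the gas phase. Next comes a reaction energy of -7.6 kcal/mol between the separate, relaxed molecules of the two sides, in electronic energy at B3LYP/def2-SVP//B3LYP-D3(BJ)/def2-SVP in the gas phase. Then I note a reaction energy of -7.9 kcal/mol between the separate, relaxed molecules of the two sides, in electronic energy at B3LYP-D3(BJ)/6-31G(d)//B3LYP-D3(BJ)/def2-SVP in the gas phase. The fourth entry is a reaction energy of -4.6 kcal/mol between the separate, relaxed molecules of the two sides, in electronic energy at M06-2X/6-311+G(d,p)//B3LYP-D3(BJ)/def2-SVP in the gas phase. The fifth is a reaction energy of -6.4 kcal/mol between the separate, relaxed molecules of the two sides, in electronic energy at ωB97X-D/def2-TZVP//B3LYP-D3(BJ)/def2-SVP in the gas phase.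

That leaves the third question, the shifts in the barrier. I keep the order of levels. Going from B3LYP-D3(BJ)/def2-SVP to B3LYP/def2-SVP//B3LYP-D3(BJ)/def2-SVP, in electronic energy in the gas phase, raises the barrier, counted from the separated molecules, by 8.2 kcal/mol. Second in line, going from B3LYP-D3(BJ)/def2-SVP to B3LYP-D3(BJ)/6-31G(d)//B3LYP-D3(BJ)/def2-SVP, in electronic energy in the gas phase, raises the barrier, counted from the separated molecules, by 2.1 kcal/mol. Third, going from B3LYP-D3(BJ)/def2-SVP to M06-2X/6-311+G(d,p)//B3LYP-D3(BJ)/def2-SVP, in electronic energy in the gas phase, raises the barrier, counted from the separated molecules, by 11.5 kcal/mol. Finally, going from B3LYP-D3(BJ)/def2-SVP to ωB97X-D/def2-TZVP//B3LYP-D3(BJ)/def2-SVP, in electronic energy in the gas phase, raises the barrier, counted from the separated molecules, by 10.3 kcal/mol.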